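In `C[C:4]1=[C:1](OC(F)(F)F)[N:6](C)[C:7](=[O:5])[C:9]1=O` the five-membered ring holds C4, C1, N6, C7 and C9. C1 carries a trifluoromethoxy group, C4 a methyl group and N6 a second methyl group, while C7 and C9 are neighbouring carbonyl carbons, with O5 on C7. The step as drawn is `C[C:4]1=[C:1](OC(F)(F)F)[N:6](C)[C:7](=[O:5])[C:9]1=O>>C[C:4](/[C:1](OC(F)(F)F)=[N:6]/C)=[C:9]=O.[C-:7]#[O+:5]`. Read from the two sides, N6-C7 and C7-C9 break. N6-C1 rises to a double bond, as does C9-C4, and C4-C1 drops to a single bond. C7 departs with O5 as carbon monoxide. The step drawn here, read from left to right, is a loss of carbon monoxide from a pyrrole-2,3-dione to an imidoylketene.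

The forecaster reasoned that the trifluoromethoxy group would weaken the donation of N6 into C7. That weakening should make N6-C7 easier to stretch. The forecaster argued that the ring would have little delocalization to lose. The forecaster expected the opposing cost to lie at two sites: C9 would give up its carbonyl character (a mistake, since C9 keeps its C=O bond in the ketene), and the amide donation would be lost entirely. The forecaster judged the height of the barrier from this balance. For the whole step, the forecaster reasoned that two single bonds would be lost while a triple bond, a cumulene and an imine would be gained. The forecaster concluded that the step should be uphill in electronic energy, with the ketene as a high-energy fragment.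

A convention comes before any figure: barriers are counted from the reactant at its lowest located minimum; unless something else is named they are given in electronic energy, in the gas phase, at ωB97M-V/def2-TZVP//B3LYP-D3(BJ)/def2-SVP. For the bare electronic energy, the calculation gives a 42.4 kcal/mol barrier in electronic energy above the reactant at its lowest located minimum at ωB97M-V/def2-TZVP//B3LYP-D3(BJ)/def2-SVP in the gas phase. The blind forecast of 36.0 kcal/mol for the barrier in electronic energy above the reactant at its lowest located minimum at ωB97M-V/def2-TZVP//B3LYP-D3(BJ)/def2-SVP in the gas phase lies 6.4 kcal/mol under the calculated value.

This is one saddle point, and each kind of energy quotes it differently. Zero-point energy comes first, and the computed climb stands as a 38.9 kcal/mol barrier in electronic energy with zero-point energy above the reactant at its lowest located minimum at ωB97M-V/def2-TZVP//B3LYP-D3(BJ)/def2-SVP in the gas phase. Next is enthalpy, with a 39.7 kcal/mol barrier in enthalpy above the reactant at its lowest located minimum at ωB97M-V/def2-TZVP//B3LYP-D3(BJ)/def2-SVP in the gas phase. For the harmonic free energy, going from electronic energy to free energy (harmonic, 1 atm) at B3LYP-D3(BJ)/def2-SVP in the gas phase lowers the barrier, counted from the reactant at its lowest located minimum, by 4.9 kcal/mol. That kind of energy appears as a 37.5 kcal/mol barrier in free energy (harmonic, 1 atm) above the reactant at its lowest located minimum at ωB97M-V/def2-TZVP//B3LYP-D3(BJ)/def2-SVP in the gas phase.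

The treatment of low modes after Grimme gives each vibration an entropy between that of a harmonic oscillator and that of a free rotor, closer to the rotor the softer the vibration, while zero-point energy and enthalpy stay harmonic. With that treatment the calculation arrives at a 38.0 kcal/mol barrier in free energy (low modes after Grimme, 1 atm) above the reactant at its lowest located minimum at ωB97M-V/def2-TZVP//B3LYP-D3(BJ)/def2-SVP in the gas phase. At the other standard state, the two free energies stand as a 37.5 kcal/mol barrier in free energy (harmonic, 1 M) above the reactant at its lowest located minimum at ωB97M-V/def2-TZVP//B3LYP-D3(BJ)/def2-SVP in the gas phase and a 38.0 kcal/mol barrier in free energy (low modes after Grimme, 1 M) above the reactant at its lowest located minimum at ωB97M-V/def2-TZVP//B3LYP-D3(BJ)/def2-SVP in the gas phase.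

The path ends with a 25.0 kcal/mol reaction energy in electronic energy between the minima at the two ends of the path at ωB97M-V/def2-TZVP//B3LYP-D3(BJ)/def2-SVP in the gas phase. A second figure for its ends is a 33.2 kcal/mol reaction energy in electronic energy between the minima at the two ends of the path at B3LYP-D3(BJ)/def2-SVP in the gas phase. Counting the products on their own yields a 25.2 kcal/mol reaction energy in electronic energy between the separate, relaxed molecules of the two sides at ωB97M-V/def2-TZVP//B3LYP-D3(BJ)/def2-SVP in the gas phase. On the energy of the whole step, the blind forecast of 9.0 kcal/mol for the reaction energy in electronic energy between the separate, relaxed molecules of the two sides at ωB97M-V/def2-TZVP//B3LYP-D3(BJ)/def2-SVP in the gas phase lies 16.2 kcal/mol under the calculated value.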